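`C[CH:3]1[NH:2][C:5](=O)[CH:1]1N`

The methyl group sits on C3 and the amino group on C1, two neighbouring ring carbons, while a carbonyl oxygen sits on C5, next to C1, in the reaction as drawn: `C[CH:3]1[NH:2][C:5](=O)[CH:1]1N>>C/[CH:3]=[CH:1]/N.O=[C:5]=[NH:2]`. In this step, as in every member of its class, a carbon-carbon bond breaks, a carbon-nitrogen bond breaks, a carbon-carbon single bond becomes a double bond and a carbon-nitrogen single bond becomes a double bond; the members are steps that start from one molecule, all from two public data sets and recomputed here. The class takes in which changing bonds share an atom and leaves out all else in a structure; in size the members go up to 9 non-hydrogen atoms. The reactant is a four-membered cyclic amide, its ring running from C1 through C3, N2 and C5 and back to C1. C1 bears one hydrogen besides the amino group, C3 one hydrogen besides the methyl group, and N2 one hydrogen. C5 carries no hydrogen. Two bonds of that ring break in this step: C1-C5, which joins the amino-bearing carbon to the carbonyl carbon, and C3-N2, which joins the methyl-bearing carbon to the ring nitrogen. The ring opens into two separate molecules. C1-C3 rises to a double bond in an alkene drawn trans, with the amino group on C1 and the methyl group on C3. N2-C5 rises to a double bond in isocyanic acid, where C5 now stands between N2 and the oxygen with a double bond to each. At the saddle point the reacting atoms C1, C3, N2 and C5 form a ring of four atoms. In this class one molecule passes through the saddle point; its barriers here are measured from the minimum at the reactant end of the path, at B3LYP-D3(BJ)/def2-SVP, gas phase, on that level's own geometries and harmonic frequencies. The energy that vibrations keep at absolute zero, the zero-point energy, differs between starting point and saddle point: that difference is added to the electronic barrier. The electronic barrier of this step, 48.6 kcal/mol, becomes 45.9 kcal/mol with zero-point energy: the correction amounts to -2.7 kcal/mol. Over 77 counted steps of the class: a median correction of -3.1 kcal/mol, -3.9 kcal/mol to -1.9 kcal/mol for four in five; this step's correction lies inside that range. With only the electronic barrier of a further step in hand: take off 3.1 kcal/mol, keep 1.2 kcal/mol as margin; at least four of five counted steps lay inside. Tried on this step: 48.6 kcal/mol with 3.1 kcal/mol taken off comes to 45.5 kcal/mol; the calculation gives 45.9 kcal/mol: 0.4 kcal/mol off, inside the margin.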